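Take the step as drawn, `C/[N+:1]([CH2-:3])=[CH:5]/[C:2](C)=O.FC(F)(F)[CH:9]=[CH2:6]>>C[N:1]1[CH2:3][CH2:6][C@@H:9](C(F)(F)F)[C@H:5]1[C:2](C)=O`, and read off which groups sit on its reacting atoms. As drawn, from left to right, this step is a 1,3-dipolar cycloaddition of an azomethine ylide to an alkene. What is the dipole? It is `[CH2-:3]/[N+:1](C)=[CH:5]\[C:2](C)=O`, a chain of three atoms: C3, N1 and C5. C3 is a methylene end with the formal negative charge. N1 carries the formal positive charge and a methyl group. C5 has one hydrogen, is joined to N1 by a double bond, and bears an acetyl group through C2. And the alkene? It is `[CH2:6]=[CH:9]C(F)(F)F`, where C6 is a methylene end and C9 bears the trifluoromethyl group. Which bonds are new on the product side? There are two: C5-C9 forms between the carbon with the acetyl group and the carbon with the trifluoromethyl group, and C3-C6 forms between the two methylene ends. What is gone? As drawn, no bond breaks outright, while C9-C6 drops to a single bond and the double bond at C5 is gone too. The product is `C[C:2](=O)[C@@H:5]1[C@H:9](C(F)(F)F)[CH2:6][CH2:3][N:1]1C`, a neutral molecule with a five-membered ring that contains N1. Its acetyl and trifluoromethyl groups stand on neighbouring ring carbons, C5 and C9, and both of these are drawn as stereocentres. Throughout this class two molecules become one; the two reaction energies told here are taken between the separate, relaxed molecules of the two sides, as the product side's energy less the reactant side's; energies, geometries and harmonic frequencies alike come from B3LYP-D3(BJ)/def2-SVP, gas phase. A correction of +4.7 kcal/mol leads from this step's reaction energy of -54.0 kcal/mol in electronic energy to -49.3 kcal/mol with zero-point energy. Zero-point energy is what vibrations hold even at absolute zero; two molecules end as one, so free motion has turned into further vibrations, and the product side holds more zero-point energy. Over 22,029 computed steps of every class in which two molecules become one (up to 28 non-hydrogen atoms), the middle one of the corrections is +4.5 kcal/mol; four in five stay between +3.4 kcal/mol and +5.6 kcal/mol; for a similar step of a class not counted here: add 4.5 kcal/mol to its electronic reaction energy; margin 1.1 kcal/mol. That count is mostly of cycloadditions, though, and a whole class of any kind can lie outside its margin. The 449 steps counted for this class have their median correction at +5.2 kcal/mol, and four in five of the corrections lie between +4.6 kcal/mol and +6.3 kcal/mol; this step lies inside that range. To estimate the reaction energy with zero-point energy of a further step of this class, add 5.2 kcal/mol to its electronic reaction energy and allow 1.1 kcal/mol, that range's farthest reach from its median; what the margin covers is the correction's spread, not the error of a reaction energy. Worked on this step, the rule by the count of molecules gives -49.5 kcal/mol; computed: -49.3 kcal/mol; 0.2 kcal/mol apart, inside the count's margin of 1.1 kcal/mol. The class's rule yields -54.0 kcal/mol plus 5.2 kcal/mol, that is -48.8 kcal/mol, and leaves 0.5 kcal/mol to the computed -49.3 kcal/mol: inside the class's margin of 1.1 kcal/mol; on this step the rule by the count of molecules is the closer of the two.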